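How high is the barrier of this step, and how far does the number differ from one level of theory to the next?

Let us start with the ring of atoms in which the bonds change, and read it off the reaction as drawn: `COc1ccc(/[CH:2]=[CH:9]/[CH2:7][O:4][C:5](C(F)(F)F)=[NH:6])cc1>>COc1ccc([C@H:2]([CH:9]=[CH2:7])[NH:6][C:5](C(F)(F)F)=[O:4])cc1`. At the saddle point the reacting atoms N6, C5, O4, C7, C9 and C2 form a ring of six atoms, and its shape is a chair. Walk around it with the labels: N6-C2 forms and O4-C7 breaks, one new bond and one lost. C5-O4 rises to a double bond, and so does C7-C9, while N6-C5 drops to a single bond and so does C9-C2. The trifluoromethyl group stays on C5 throughout, and the ring with the methoxy group stays on C2. The step drawn here, read from left to right, is a [3,3]-sigmatropic rearrangement of an allylic imidate to an amide (the Overman type).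

The saddle point and the minima on both sides were optimised at B3LYP-D3(BJ)/def2-SVP, and every other level is a single point on those geometries. So your question splits in three. What barrier does each level give? What reaction energy does each give? And how large is each shift against the level of the geometry?

Unless something else is named, an energy here is an electronic energy at B3LYP-D3(BJ)/def2-SVP in the gas phase, and a barrier is counted from the reactant at its lowest located minimum. The step has a 29.3 kcal/mol barrier in electronic energy above the reactant at its lowest located minimum at B3LYP-D3(BJ)/def2-SVP in the gas phase. Next comes a 27.7 kcal/mol barrier in electronic energy above the reactant at its lowest located minimum at B3LYP-D3(BJ)/def2-TZVP//B3LYP-D3(BJ)/def2-SVP in the gas phase. The same saddle point then carries a 38.6 kcal/mol barrier in electronic energy above the reactant at its lowest located minimum at M06-2X/6-31G(d)//B3LYP-D3(BJ)/def2-SVP in the gas phase. With the basis set changed, the calculation places it at a 37.9 kcal/mol barrier in electronic energy above the reactant at its lowest located minimum at M06-2X/def2-TZVP//B3LYP-D3(BJ)/def2-SVP in the gas phase. The single point after that yields a 34.1 kcal/mol barrier in electronic energy above the reactant at its lowest located minimum at PBE0-D3(BJ)/def2-SVP//B3LYP-D3(BJ)/def2-SVP in the gas phase. The final single point gives a 35.4 kcal/mol barrier in electronic energy above the reactant at its lowest located minimum at ωB97X-D/def2-TZVP//B3LYP-D3(BJ)/def2-SVP in the gas phase.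

Now the two ends of the step. Reactant and product differ by a -15.2 kcal/mol reaction energy in electronic energy between the separate, relaxed molecules of the two sides at B3LYP-D3(BJ)/def2-SVP in the gas phase, and next to it stands a -13.0 kcal/mol reaction energy in electronic energy between the separate, relaxed molecules of the two sides at B3LYP-D3(BJ)/def2-TZVP//B3LYP-D3(BJ)/def2-SVP in the gas phase. The series continues with a -12.3 kcal/mol reaction energy in electronic energy between the separate, relaxed molecules of the two sides at M06-2X/6-31G(d)//B3LYP-D3(BJ)/def2-SVP in the gas phase, and then with a -11.9 kcal/mol reaction energy in electronic energy between the separate, relaxed molecules of the two sides at M06-2X/def2-TZVP//B3LYP-D3(BJ)/def2-SVP in the gas phase. It closes on a -16.2 kcal/mol reaction energy in electronic energy between the separate, relaxed molecules of the two sides at PBE0-D3(BJ)/def2-SVP//B3LYP-D3(BJ)/def2-SVP in the gas phase, and finally on a -14.8 kcal/mol reaction energy in electronic energy between the separate, relaxed molecules of the two sides at ωB97X-D/def2-TZVP//B3LYP-D3(BJ)/def2-SVP in the gas phase.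

That leaves the shifts, taken in the same sequence of single points. In electronic energy in the gas phase, the change from B3LYP-D3(BJ)/def2-SVP to B3LYP-D3(BJ)/def2-TZVP//B3LYP-D3(BJ)/def2-SVP lowers the barrier, counted from the reactant at its lowest located minimum, by 1.5 kcal/mol. For the next single point, in electronic energy in the gas phase, the change from B3LYP-D3(BJ)/def2-SVP to M06-2X/6-31G(d)//B3LYP-D3(BJ)/def2-SVP raises the barrier, counted from the reactant at its lowest located minimum, by 9.3 kcal/mol. With the basis set changed, in electronic energy in the gas phase, the change from B3LYP-D3(BJ)/def2-SVP to M06-2X/def2-TZVP//B3LYP-D3(BJ)/def2-SVP raises the barrier, counted from the reactant at its lowest located minimum, by 8.7 kcal/mol. Moving on to the next one, in electronic energy in the gas phase, the change from B3LYP-D3(BJ)/def2-SVP to PBE0-D3(BJ)/def2-SVP//B3LYP-D3(BJ)/def2-SVP raises the barrier, counted from the reactant at its lowest located minimum, by 4.9 kcal/mol. And for the final single point, in electronic energy in the gas phase, the change from B3LYP-D3(BJ)/def2-SVP to ωB97X-D/def2-TZVP//B3LYP-D3(BJ)/def2-SVP raises the barrier, counted from the reactant at its lowest located minimum, by 6.2 kcal/mol.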